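`CC(C)(C)O/[CH:9]=[CH:7]/[CH2:5][B:3](Cl)Cl>>CC(C)(C)O[C@H:9]([CH:7]=[CH2:5])[B:3](Cl)Cl`

`N#CC/[CH:9]=[CH:7]/[CH2:5][B:3](Cl)Cl>>N#CC[C@H:9]([CH:7]=[CH2:5])[B:3](Cl)Cl`

The pair shown is made of two reactions of a single class: each time, from left to right as drawn, a 1,3-borotropic shift of an allylboron compound.

The single change between the two structures is the group on C9: a tert-butoxy group in the tert-butoxy member, a cyanomethyl group in the cyanomethyl member. In both members the left-hand side is an allylboron compound. There B3, bearing two chlorine atoms, is bonded to the methylene carbon C5; C5 is bonded to C7, and C7 is double-bonded to C9, which carries the varied group and a hydrogen. The right-hand side is an isomer of it, with B3 bonded to C9 and with C5 as the methylene end of a vinyl group. The B3-C9 bond is new on the right-hand side, and the B3-C5 bond is gone. C5-C7 rises to a double bond, and C7-C9 drops to a single bond. The changed group stands on C9 on both sides, and C9 is an atom whose bonds change. In the tert-butoxy member an oxygen is the atom bonded to C9, with the tertiary carbon beyond it. In the cyanomethyl member a methylene carbon is bonded to C9, with the cyano group beyond it. On the right-hand side that group and B3 share C9; on the left-hand side C7 and C5 lie between them.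

Reactants and products keep the structures optimised at B3LYP-D3(BJ)/def2-SVP, where their harmonic frequencies are computed as well; neither the level nor the medium changes: each number is a reaction energy at B3LYP-D3(BJ)/def2-SVP in the gas phase; lower means more negative or less positive, and a lower member is named only where the two differ by more than 1.0 kcal/mol; for both members the reaction energy is taken between the reactant and the product, each at its lowest located minimum, right-hand side less left-hand side; free energy is meant at 298.15 K, with each molecule as an ideal gas at 1 atm.

In electronic energy, 8.5 kcal/mol is computed as the reaction energy of the tert-butoxy member, 1.7 kcal/mol as that of the cyanomethyl member; the difference comes to 6.8 kcal/mol, and the lower value belongs to the cyanomethyl member.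

In free energy the tert-butoxy member shows a reaction energy of 8.9 kcal/mol, the cyanomethyl member one of 2.8 kcal/mol, so that the cyanomethyl member lies 6.1 kcal/mol lower.

Run the cyanomethyl member's reaction forwards and the tert-butoxy member's backwards, on paper: the energy of that exchange is the cyanomethyl member's reaction energy less the tert-butoxy member's.

The step from electronic energy to free energy changes the reaction energy of the tert-butoxy member by +0.4 kcal/mol and that of the cyanomethyl member by +1.1 kcal/mol; that takes the difference from -6.8 kcal/mol to -6.1 kcal/mol: a change of 0.7 kcal/mol.

For 128 counted pairs from 93 reactions of the class, the median shift of a reaction energy is 0.7 kcal/mol in size, the median change of a difference 1.3 kcal/mol; eight in ten differences change by 2.0 kcal/mol or less; of 103 pairs with a lower member in electronic energy, that member is still the lower in free energy in 96, the other one in none, and the call is too close in 7; this pair was itself counted for the class.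

On a further pair from this class, no correction is applied: the difference in electronic energy is taken over in free energy, and eight times out of ten that misses by 2.0 kcal/mol or less; of the 103 ranked pairs the ranking survives in 96; single reaction energies are shifted no more than differences in this class: 0.7 kcal/mol against 1.3 kcal/mol in the median; whether the harmonic treatment is right in itself, these counts do not say.

Held against that rule, this pair's difference changes by 0.7 kcal/mol, within the rule's 2.0 kcal/mol; the cyanomethyl member stays the lower member, in electronic energy and in free energy.

How often such an estimate holds was counted on some computed cases of the class; for further cases it may hold less often.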